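`C[CH2:2]O.C[C:5](N)=[N+:1]=[CH-:7]`

Two bonds have to be made and one broken. C2-C7 forms, C5-H2 forms, and C2-H2 breaks. The partners are ethanol, `C[CH2:2]O`, and the charged species `C[C:5](N)=[N+:1]=[CH-:7]`, in which N1 carries the formal positive charge and C7 the formal negative one. C2 is the carbon of ethanol that bears the hydroxyl group, and H2 is a hydrogen on it. In the product `C[CH:5](N)/[N:1]=[CH:7]\[CH:2](C)O`, C2 is bonded to C7, the former H2 is bonded to C5, and C5-N1 drops to a single bond. N1 remains doubly bonded to C7, and both formal charges are gone. The whole change is written as a single step, so one saddle point carries the cleavage at C2 and both new bonds.

How high does that saddle point lie above the two separated molecules? And how does the answer depend on the level at which the energy is evaluated? A convention is needed at this point: the level is B3LYP-D3(BJ)/def2-SVP in the gas phase and the energies are given in electronic energy, unless something else is named; a barrier is counted from the separated molecules. The saddle point and the minima on both sides of it were optimised at this level, and every other energy is a single point on those structures.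

For the geometry's own level the calculation yields a barrier of 35.6 kcal/mol in electronic energy above the separated molecules at B3LYP-D3(BJ)/def2-SVP in the gas phase. With the dispersion term left out, the result is a barrier of 41.5 kcal/mol in electronic energy above the separated molecules at B3LYP/def2-SVP//B3LYP-D3(BJ)/def2-SVP in the gas phase. On the part played by that term, at B3LYP-D3(BJ)/def2-SVP, in electronic energy, the D3(BJ) dispersion term lowers the barrier, counted from the separated molecules, by 5.9 kcal/mol. The remaining level gives a barrier of 43.7 kcal/mol in electronic energy above the separated molecules at M06-2X/def2-TZVP//B3LYP-D3(BJ)/def2-SVP in the gas phase. Set against the geometry's own level, going from B3LYP-D3(BJ)/def2-SVP to M06-2X/def2-TZVP//B3LYP-D3(BJ)/def2-SVP, in electronic energy in the gas phase, raises the barrier, counted from the separated molecules, by 8.1 kcal/mol.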